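The methoxymethyl member: `[cH:6]1[cH:8][cH:1][n:11][n:7][cH:2]1.COC[C:5](C(=O)OC)=[CH2:3]>>COC[C@:5]1(C(=O)OC)[C@H:2]2[CH:6]=[CH:8][C@H:1]([N:11]=[N:7]2)[CH2:3]1`. The acetoxy member: `[cH:6]1[cH:8][cH:1][n:11][n:7][cH:2]1.COC(=O)[C:5](OC(C)=O)=[CH2:3]>>COC(=O)[C@@:5]1(OC(C)=O)[C@H:2]2[CH:6]=[CH:8][C@H:1]([N:11]=[N:7]2)[CH2:3]1`. Taken from left to right as drawn, each of the two reactions is a Diels-Alder reaction of an azine with an alkene or allene.

Same in both: the left-hand side has the six-membered ring with two adjacent nitrogens, plus a second molecule, an alkene carrying a methyl ester. Going round the ring, the atoms are C1, N11, N7, C2, C6, C8. The alkene's double bond is C3-C5, with C3 the methylene end and C5 the carbon holding the ester.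

The right-hand side of each member is one bicyclic molecule. Two bonds form, C1-C3 and C2-C5, so C1 and C2 are now bridgeheads, joined through three bridges: N11-N7, C6-C8 and C3-C5. No link between two atoms is gone; what is gone is double-bond character. C3-C5 drops to a single bond, and so do C1-N11, N7-C2, C8-C1 and C6-C2. N11-N7 rises to a double bond, and C6-C8 does too.

Now the one changed group. The methoxymethyl member has a methoxymethyl group on C5, attached through its methylene carbon. The acetoxy member has an acetoxy group there, attached through oxygen. On the left-hand side this group sits directly on C5, an alkene carbon and so an atom whose bonds change. On the right-hand side it is on C5 again, now a ring carbon bonded to C2 and C3.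

For both members the reaction energy is taken between the separate, relaxed molecules of the two sides, right-hand side less left-hand side; the four numbers rest on the structures optimised at B3LYP-D3(BJ)/def2-SVP; lower means further towards the negative; at 1.0 kcal/mol or less apart, two reaction energies are too close to call; neither the kind of energy nor the medium changes: each number is an electronic reaction energy in the gas phase.

At M06-2X/def2-TZVP the methoxymethyl member shows a reaction energy of -8.6 kcal/mol, the acetoxy member one of -9.9 kcal/mol; the acetoxy member's reaction energy is the lower of the two, by 1.3 kcal/mol.

The methoxymethyl member has a reaction energy of -12.6 kcal/mol at ωB97M-V/def2-TZVP, the acetoxy member one of -13.6 kcal/mol, 1.0 kcal/mol from each other: no lower member is named.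

The acetoxy member's reaction energy less the methoxymethyl member's equals the energy of an exchange on paper, in which the acetoxy member's reaction runs forwards and the methoxymethyl member's backwards.

Between M06-2X/def2-TZVP and ωB97M-V/def2-TZVP the shifts in reaction energy are -4.0 kcal/mol for the methoxymethyl member, -3.7 kcal/mol for the acetoxy member; the difference reads -1.3 kcal/mol at M06-2X/def2-TZVP and -1.0 kcal/mol at ωB97M-V/def2-TZVP and so changes by 0.3 kcal/mol.

For 319 counted pairs from 277 reactions of the class, the median shift of a reaction energy is 2.9 kcal/mol in size, the median change of a difference 0.3 kcal/mol; eight in ten differences change by 0.7 kcal/mol or less; a lower member can be named at M06-2X/def2-TZVP in 234 pairs: at ωB97M-V/def2-TZVP the same member is lower in 206, the other in none, and the call is too close in 28; this pair was itself counted for the class.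

For a pair of the class that was not counted, no correction is applied: the difference at M06-2X/def2-TZVP is taken over at ωB97M-V/def2-TZVP, and eight times out of ten that misses by 0.7 kcal/mol or less; the lower member stays the lower in 206 of 234 pairs that can be ranked; one reaction energy alone shifts by 2.9 kcal/mol in the median, at least double the 0.3 kcal/mol of a difference; whether either level is right in itself, these counts do not say.

Carried over unchanged, this pair's difference would be off by 0.3 kcal/mol, within the 0.7 kcal/mol allowed; and a ranking is possible at M06-2X/def2-TZVP (the acetoxy member lower) but not at ωB97M-V/def2-TZVP.

How often such an estimate holds was counted on some computed cases of the class; for further cases it may hold less often.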